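`FC(F)(F)c1cccc([C:4]#[N+:8][O-:9])c1.C[C:5]#[CH:6]`

The nitrile oxide carbon C4 carries an aryl ring with a trifluoromethyl group in the meta position. C4 is bonded to N8, which bears a positive formal charge and is joined to the negatively charged O9. In the alkyne, C5 carries a methyl group and C6 carries a hydrogen. The reaction as drawn is `FC(F)(F)c1cccc([C:4]#[N+:8][O-:9])c1.C[C:5]#[CH:6]>>C[c:5]1[o:9][n:8][c:4](-c2cccc(C(F)(F)F)c2)[cH:6]1`. The step drawn here, read from left to right, is a 1,3-dipolar cycloaddition of a nitrile oxide to an alkyne. Two bonds form, C4-C6 and O9-C5. The product `C[c:5]1[cH:6][c:4](-c2cccc(C(F)(F)F)c2)[n:8][o:9]1` has a five-membered ring that holds C4, N8, O9, C5 and C6, with the aryl ring on C4 and the methyl group on C5.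

From these structures the forecaster reasoned that the trifluoromethyl group would lower the empty orbital of the dipole. The forecaster thought the filled orbital of the alkyne would be the main partner of that empty orbital, so the group should trim the barrier. The aryl ring on C4 was expected to delocalize the dipole and make it less reactive. Trading two pi bonds for two sigma bonds and gaining the new ring should make the step strongly downhill.

How high is the saddle point? For the numbers that follow, unless something else is named, an energy here is an electronic energy at ωB97M-V/def2-TZVP on geometries from B3LYP-D3(BJ)/def2-SVP in the gas phase and a barrier is counted from the separated molecules. The calculation finds a 14.5 kcal/mol barrier at ωB97M-V/def2-TZVP//B3LYP-D3(BJ)/def2-SVP in the gas phase, in electronic energy, above the separated molecules. As for the height of this climb, the blind forecast of 12.5 kcal/mol for the barrier in electronic energy above the separated molecules at ωB97M-V/def2-TZVP//B3LYP-D3(BJ)/def2-SVP in the gas phase was 2.0 kcal/mol too low, which counts as a hit.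

The other kinds of energy describe the same saddle point. With zero-point energy included, the step has a 15.0 kcal/mol barrier at ωB97M-V/def2-TZVP//B3LYP-D3(BJ)/def2-SVP in the gas phase, in electronic energy with zero-point energy, above the separated molecules. Next comes a 14.6 kcal/mol barrier at ωB97M-V/def2-TZVP//B3LYP-D3(BJ)/def2-SVP in the gas phase, in enthalpy, above the separated molecules. The free energy of activation is the free-energy difference between the saddle point and the starting state, the quantity that enters the rate of the step. The harmonic treatment gives a 25.8 kcal/mol barrier at ωB97M-V/def2-TZVP//B3LYP-D3(BJ)/def2-SVP in the gas phase, in free energy (harmonic, 1 atm), above the separated molecules. Handling the low modes after Grimme gives a 26.6 kcal/mol barrier at ωB97M-V/def2-TZVP//B3LYP-D3(BJ)/def2-SVP in the gas phase, in free energy (low modes after Grimme, 1 atm), above the separated molecules. A change of standard state brings a 23.9 kcal/mol barrier at ωB97M-V/def2-TZVP//B3LYP-D3(BJ)/def2-SVP in the gas phase, in free energy (harmonic, 1 M), above the separated molecules for the harmonic treatment. For the Grimme treatment it brings a 24.7 kcal/mol barrier at ωB97M-V/def2-TZVP//B3LYP-D3(BJ)/def2-SVP in the gas phase, in free energy (low modes after Grimme, 1 M), above the separated molecules.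

The count can also start from the minimum at the reactant end of the path, where the two partners lie together as a complex. From that zero the step shows an 18.8 kcal/mol barrier at ωB97M-V/def2-TZVP//B3LYP-D3(BJ)/def2-SVP in the gas phase, in electronic energy, above the complex of the two partners. The free-energy counterpart is a 19.3 kcal/mol barrier at ωB97M-V/def2-TZVP//B3LYP-D3(BJ)/def2-SVP in the gas phase, in free energy (low modes after Grimme, 1 atm), above the complex of the two partners.

The path then runs on to the product. The geometry method gives a -75.9 kcal/mol reaction energy at B3LYP-D3(BJ)/def2-SVP in the gas phase, in electronic energy, between the minima at the two ends of the path. The path closes on a -82.4 kcal/mol reaction energy at ωB97M-V/def2-TZVP//B3LYP-D3(BJ)/def2-SVP in the gas phase, in electronic energy, between the minima at the two ends of the path. The separate molecules give a -86.7 kcal/mol reaction energy at ωB97M-V/def2-TZVP//B3LYP-D3(BJ)/def2-SVP in the gas phase, in electronic energy, between the separate, relaxed molecules of the two sides. The blind forecast of -67.0 kcal/mol for the reaction energy in electronic energy between the separate, relaxed molecules of the two sides at ωB97M-V/def2-TZVP//B3LYP-D3(BJ)/def2-SVP in the gas phase was 19.7 kcal/mol too high.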